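Which bonds change in this step, and what barrier does the calculation give it? Drawn as `CO[C@@H]1[C@@H](C=O)[C@H:4]2[CH:6]=[N:8][C@:3]1(C)[N:1]=[N:2]2>>CO[C@@H]1[C@@H](C=O)[CH:4]=[CH:6][N:8]=[C:3]1C.[N:2]#[N:1]`, the reactant `CO[C@@H]1[C@@H](C=O)[C@H:4]2[CH:6]=[N:8][C@:3]1(C)[N:1]=[N:2]2` has a methyl group on C3 and a hydrogen on C4; the ring carbon next to C3 carries a methoxy group, and the ring carbon next to C4 carries a formyl group. As drawn, from left to right, this step is a retro-Diels-Alder loss of dinitrogen from the bridged adduct of an azine and an alkene or allene. C3 and C4 are bridgeheads, linked by three bridges of two atoms each: N1 with N2, N8 with C6, and the two substituted carbons just named. N1 and N8 are bonded to C3, while N2 and C6 are bonded to C4. C3-N1 breaks and N2-C4 breaks, and N1-N2 rises to a triple bond in dinitrogen `N#N`. In the carbon-nitrogen framework left behind, C3-N8 rises to a double bond, C4-C6 rises to a double bond, and C6-N8 drops to a single bond. The product `CO[C@H]1[C:3](C)=[N:8][CH:6]=[CH:4][C@@H]1C=O` is a six-membered ring with one nitrogen atom. In it, C3 bears the methyl group and C4 the hydrogen, each now a doubly bonded ring atom. Both barriers start from the reactant at its lowest located minimum; B3LYP-D3(BJ)/def2-SVP, gas phase, is the level of geometries, harmonic frequencies and energies alike; in this class one molecule passes through the saddle point. The zero-point energy is the vibrational energy left at absolute zero; the saddle point's share less the starting point's is added to the electronic barrier. -1.7 kcal/mol: that is the correction of this step, whose barrier is 5.8 kcal/mol in electronic energy and 4.1 kcal/mol with zero-point energy. The median of the corrections over 562 counted steps of this class is -1.9 kcal/mol; between -2.0 kcal/mol and -1.7 kcal/mol lie four of five; the step told here lies at the upper end of that range. Expect a further step's barrier with zero-point energy to be its electronic barrier less 1.9 kcal/mol, with a margin of 0.2 kcal/mol, as in at least four of five counted steps of the class. Tried on this step: 5.8 kcal/mol with 1.9 kcal/mol taken off comes to 3.9 kcal/mol; the calculation gives 4.1 kcal/mol: 0.2 kcal/mol off, inside the margin.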